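The first thought on seeing the structures goes to the six-membered ring on the left of the arrow and the small molecule on the right: `C[Si](C)(C)O[C:9]1=[CH:6][CH2:5][N:2]=[N:3][C@H:4]1C>>C[Si](C)(C)O/[C:9](=[CH:4]/C)[CH:6]=[CH2:5].[N:3]#[N:2]`. As drawn, from left to right, this step is a retro-Diels-Alder loss of dinitrogen from a 3,6-dihydropyridazine to a diene. Walk round the ring as you would on any drawing at the bench. N2 and N3 sit side by side, joined by a double bond. N2 is bound to C5, a bare methylene. N3 is bound to C4, which carries a methyl group. C4 is joined to C9, the carbon with the silyloxy group, and C9 is double-bonded to C6, which is joined to C5. On the way to the products, C4-N3 and C5-N2 break and dinitrogen leaves. C4-C9 rises to a double bond, C6-C5 rises to a double bond, and C9-C6 drops to a single bond.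

The forecaster judged the driving force to be large. It reasoned that a strong nitrogen triple bond and a conjugated silyloxy diene would more than pay for two ordinary carbon-nitrogen single bonds. That pull should hold the saddle point near the reactant and give an early transition state. The forecaster argued that the two breaking bonds would differ. It reasoned that the growing double bond at C4-C9 would draw help from the methyl group and from the oxygen lone pair. So C4-N3 was expected to be the longer of the two at the transition state. C5-N2 should stay shorter, with no comparable help at the methylene end. The forecaster thought that the stable products and the groups on the ring would keep the barrier down.

The calculation starts with the bonds that break. The saddle point on the path carries a single imaginary frequency of 541i cm-1. That motion is shared by the two bonds in question: C4-N3 makes up 48% of the stretching of the two breaking bonds in the imaginary mode, and C5-N2 makes up 52% of the stretching of the two breaking bonds in the imaginary mode. On the methyl side the path starts from C4-N3 measuring 1.50 Å at the reactant end of the path. Next comes C4-N3 measuring 1.88 Å at the transition state. The forecast of 2.25 Å for C4-N3 was 0.37 Å too long. On the methylene side the path starts from C5-N2 measuring 1.49 Å at the reactant end of the path. The stretched structure has C5-N2 measuring 1.83 Å at the transition state. The forecast of 2.02 Å for C5-N2 was 0.19 Å too long.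

The next question is how much of each bond is left; the charges are IAO charges and the bond orders are of Wiberg's kind, in the IAO basis, at B3LYP-D3(BJ)/def2-SVP. The optimised structure has C4-N3 with a bond order of 0.55 at the transition state and C5-N2 with a bond order of 0.58. The carbon framework shows C4-C9 with a bond order of 1.21, C6-C5 with a bond order of 1.29 and C9-C6 with a bond order of 1.51. The departing nitrogen pair has N2-N3 with a bond order of 2.35. C4-N3 has covered 42% of the way to its product bond order, and C5-N2 has covered 40% of the way to its product bond order. On average the two breaking bonds stand at 41% of their change in bond order. The blind forecast that the transition state would be early does not hold: the saddle point is central. At the transition state, C4-N3 and C5-N2 are about equally far along, with a synchronicity of 0.98 at the transition state. The path runs in one stage.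

A look at the atoms of one breaking bond comes next. Beside a charge of -0.05 e on C4 at the reactant end of the path stands a charge of -0.09 e on C4 at the transition state. Beside a charge of -0.11 e on N3 at the reactant end of the path stands a charge of -0.09 e on N3 at the transition state.

Now the energy of the step. The level is ωB97M-V/def2-TZVP//B3LYP-D3(BJ)/def2-SVP in the gas phase and the energies are given in electronic energy, unless something else is named; a barrier is counted from the minimum at the reactant end of the path. From the ring to the diene and dinitrogen, the calculation arrives at a reaction energy in electronic energy between the minima at the two ends of the path at ωB97M-V/def2-TZVP//B3LYP-D3(BJ)/def2-SVP in the gas phase that comes to -35.1 kcal/mol. Going from the gas phase to the SMD (solvation model based on density) continuum model of toluene at B3LYP-D3(BJ)/def2-SVP, in electronic energy, raises the barrier, counted from the reactant at its lowest located minimum, by 1.1 kcal/mol. Going from the gas phase to the SMD (solvation model based on density) continuum model of acetonitrile at B3LYP-D3(BJ)/def2-SVP, in electronic energy, raises the barrier, counted from the reactant at its lowest located minimum, by 2.2 kcal/mol. Last comes the climb itself, method by method. With the saddle point and the minima on both sides kept as optimised at B3LYP-D3(BJ)/def2-SVP, the barrier in electronic energy above the minimum at the reactant end of the path in the gas phase comes to 13.2 kcal/mol at B3LYP-D3(BJ)/def2-SVP, 13.5 kcal/mol at B3LYP/6-31G(d), 16.0 kcal/mol at M06-2X/6-311+G(d,p), 17.7 kcal/mol at PBE0-D3(BJ)/def2-SVP and 17.3 kcal/mol at ωB97M-V/def2-TZVP. The blind forecast of 18.0 kcal/mol for the barrier in electronic energy above the minimum at the reactant end of the path at ωB97M-V/def2-TZVP//B3LYP-D3(BJ)/def2-SVP in the gas phase was 0.7 kcal/mol too high, which counts as a hit.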